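In `CC[C:7]#[N+:1][CH2-:6].C[C:4]#[C:8]c1cccnc1>>CC[C:7]1=[N:1][CH2:6][C:4](C)=[C:8]1c1cccnc1`, two bonds have to be made, C7-C8 and C6-C4, and no bond is drawn as breaking. The step drawn here, read from left to right, is a 1,3-dipolar cycloaddition of a nitrile ylide to an alkyne. On the left, C7 carries the ethyl group and is triple-bonded to N1, which bears the formal positive charge; N1 in turn holds C6, a methylene end with the formal negative charge. The second molecule offers the triple bond C8-C4, with the methyl group on C4 and the pyridine ring on C8. C7 and C6 are the two ends of a three-atom chain, and C8 and C4 are the two carbons that bridge them, so a ring closes. The product has a five-membered ring of four carbons and one nitrogen, with a carbon-nitrogen double bond at C7 and a carbon-carbon double bond between C4 and C8.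

The saddle point and the minima on both sides were optimised at B3LYP-D3(BJ)/def2-SVP in the gas phase; each of the other levels here is a single point on those geometries. How high is the barrier of this step, and how far does the number differ from level to level? And what reaction energy does each level give? What follows is electronic energy at B3LYP-D3(BJ)/def2-SVP in the gas phase, with each barrier counted from the separated molecules, wherever nothing else is named.

The optimised saddle point presents a 5.8 kcal/mol barrier at B3LYP-D3(BJ)/def2-SVP in the gas phase, in electronic energy, above the separated molecules. Two further levels share the functional of the optimisation and use other basis sets. The first of these single points yields a 4.5 kcal/mol barrier at B3LYP-D3(BJ)/6-31G(d)//B3LYP-D3(BJ)/def2-SVP in the gas phase, in electronic energy, above the separated molecules. The second returns a 7.6 kcal/mol barrier at B3LYP-D3(BJ)/def2-TZVP//B3LYP-D3(BJ)/def2-SVP in the gas phase, in electronic energy, above the separated molecules. Three levels with other functionals remain. One of them returns a 7.2 kcal/mol barrier at M06-2X/6-31G(d)//B3LYP-D3(BJ)/def2-SVP in the gas phase, in electronic energy, above the separated molecules. Another yields a 6.2 kcal/mol barrier at PBE0-D3(BJ)/def2-TZVP//B3LYP-D3(BJ)/def2-SVP in the gas phase, in electronic energy, above the separated molecules. The last of the three returns an 8.9 kcal/mol barrier at ωB97X-D/6-311+G(d,p)//B3LYP-D3(BJ)/def2-SVP in the gas phase, in electronic energy, above the separated molecules.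

Now the reaction energies, in the same order of levels. For the level of the optimisation, the calculation gives a reaction energy of -90.0 kcal/mol at B3LYP-D3(BJ)/def2-SVP in the gas phase, in electronic energy, between the separate, relaxed molecules of the two sides. The first single point in the series yields a reaction energy of -93.6 kcal/mol at B3LYP-D3(BJ)/6-31G(d)//B3LYP-D3(BJ)/def2-SVP in the gas phase, in electronic energy, between the separate, relaxed molecules of the two sides. The second comes to a reaction energy of -84.5 kcal/mol at B3LYP-D3(BJ)/def2-TZVP//B3LYP-D3(BJ)/def2-SVP in the gas phase, in electronic energy, between the separate, relaxed molecules of the two sides. The third returns a reaction energy of -96.9 kcal/mol at M06-2X/6-31G(d)//B3LYP-D3(BJ)/def2-SVP in the gas phase, in electronic energy, between the separate, relaxed molecules of the two sides. The fourth yields a reaction energy of -96.4 kcal/mol at PBE0-D3(BJ)/def2-TZVP//B3LYP-D3(BJ)/def2-SVP in the gas phase, in electronic energy, between the separate, relaxed molecules of the two sides. The series closes with a reaction energy of -95.6 kcal/mol at ωB97X-D/6-311+G(d,p)//B3LYP-D3(BJ)/def2-SVP in the gas phase, in electronic energy, between the separate, relaxed molecules of the two sides.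

What remains is the size of each shift in the barrier against the geometry's own level, taken in the same order. Within the shared functional, from B3LYP-D3(BJ)/def2-SVP to B3LYP-D3(BJ)/6-31G(d)//B3LYP-D3(BJ)/def2-SVP the barrier, counted from the separated molecules, falls by 1.3 kcal/mol; both barriers are in electronic energy in the gas phase. With the second basis set, from B3LYP-D3(BJ)/def2-SVP to B3LYP-D3(BJ)/def2-TZVP//B3LYP-D3(BJ)/def2-SVP the barrier, counted from the separated molecules, rises by 1.8 kcal/mol; both barriers are in electronic energy in the gas phase. Among the other functionals, from B3LYP-D3(BJ)/def2-SVP to M06-2X/6-31G(d)//B3LYP-D3(BJ)/def2-SVP the barrier, counted from the separated molecules, rises by 1.4 kcal/mol; both barriers are in electronic energy in the gas phase. Next, from B3LYP-D3(BJ)/def2-SVP to PBE0-D3(BJ)/def2-TZVP//B3LYP-D3(BJ)/def2-SVP the barrier, counted from the separated molecules, moves by 0.4 kcal/mol: the two values count as about the same; both barriers are in electronic energy in the gas phase. Finally, from B3LYP-D3(BJ)/def2-SVP to ωB97X-D/6-311+G(d,p)//B3LYP-D3(BJ)/def2-SVP the barrier, counted from the separated molecules, rises by 3.1 kcal/mol; both barriers are in electronic energy in the gas phase.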